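`C[C:6](C)=[NH:3].CO[C:1](=O)[O:2]C`

Two methyl groups sit on C6 of the imine `C[C:6](C)=[NH:3]`; C6 is the carbon of the double bond to N3, and N3 carries one hydrogen. In dimethyl carbonate `CO[C:1](=O)[O:2]C`, C1 is the carbonyl carbon, and it bears a doubly bonded oxygen and two methoxy groups. The oxygen of one of these methoxy groups is labelled O2, and the other methoxy group is the same group as drawn. Neither molecule carries a formal charge. The step as drawn is `C[C:6](C)=[NH:3].CO[C:1](=O)[O:2]C>>CO[C:1](=O)[NH:3][C:6](C)(C)[O:2]C`.

A class here gathers steps in which the same bonds change; in this step a carbon-nitrogen bond forms, a carbon-oxygen bond forms, a carbon-oxygen bond breaks and a carbon-nitrogen double bond becomes a single bond; its fellow members are steps that start from two molecules, from a public data set, recomputed here. Of a structure only the changing bonds, and which of them have an atom in common, decide on membership; 10 non-hydrogen atoms is the largest member's size.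

The imine offers its carbon-nitrogen double bond to the exchange, and the carbonate offers one of its two single bonds between the carbonyl carbon and a methoxy oxygen. N3-C1 forms, joining the imine nitrogen to the carbonyl carbon. C1-O2 breaks, which parts the labelled methoxy group from the carbonyl carbon. C6-O2 forms, and C6-N3 drops to a single bond. At the saddle point, the reacting atoms N3, C1, O2 and C6 form a ring of four atoms. In the product `CO[C:1](=O)[NH:3][C:6](C)(C)[O:2]C`, C1 bears N3 in place of O2. N3 now has three neighbours: C1, C6 and its hydrogen. C6 now has four: its two methyl groups, N3 and the methoxy oxygen O2. The carbonyl end of this product is a methyl carbamate.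

The geometries come from B3LYP-D3(BJ)/def2-SVP; the barriers, electronic energies in the gas phase, count from the separated molecules. From B3LYP/def2-SVP to B3LYP-D3(BJ)/def2-SVP this step's barrier goes from 43.5 kcal/mol to 36.6 kcal/mol: by -6.9 kcal/mol. Over 70 steps of the class, computed alike, that change has a median of -5.7 kcal/mol; its middle eight tenths run from -7.2 kcal/mol to -4.4 kcal/mol: this step lies inside that span. What carries over to a next step computed alike is the barrier at B3LYP/def2-SVP plus the class's median, with an allowance of 1.5 kcal/mol, as an estimate of the barrier at B3LYP-D3(BJ)/def2-SVP: it held in eight of ten or more of these steps. Taken as it is, this step's barrier at B3LYP/def2-SVP misses the one at B3LYP-D3(BJ)/def2-SVP by 6.9 kcal/mol; adding the median gives 37.8 kcal/mol and leaves 1.2 kcal/mol: within the allowance. This step belongs to the 70 steps counted.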